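`C/[CH:3]=[C:7](C)\[C:6](O)=[CH:1]/O`

What has to change for this step to happen at all? One bond forms, C1-C3, between the two ends of the four-carbon chain C3, C7, C6, C1. Around it the drawn structures show a reshuffle: C6-C1 drops to a single bond, C7-C3 drops to a single bond, and C6-C7 rises to a double bond. The open chain is `C/[CH:3]=[C:7](C)\[C:6](O)=[CH:1]/O`, with a methyl group on C3, a methyl group on C7, and a hydroxyl group on each of C6 and C1. The closed form is `C[CH:3]1[C:7](C)=[C:6](O)[CH:1]1O`, a ring of four carbons as drawn, which keeps all four substituents. At the saddle point the reacting atoms form a ring of four atoms.

The bookkeeping is easy; the energy is what has to be asked about. How high is the climb to that saddle point? Where does the closed form stand relative to the open one? And how does the answer depend on the level that is asked? A convention must be fixed ahead of any energy: the level is B3LYP-D3(BJ)/def2-SVP in the gas phase and the energies are given in electronic energy, unless something else is named; a barrier is counted from the minimum at the reactant end of the path. The saddle point and the minima on both sides of it were optimised at that level, and every other level named below is a single point on those structures.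

The starting value for the ring closure is a 48.8 kcal/mol barrier in electronic energy above the minimum at the reactant end of the path at B3LYP-D3(BJ)/def2-SVP in the gas phase. For the balance between the two ends the same calculation has a reaction energy in electronic energy between the minima at the two ends of the path at B3LYP-D3(BJ)/def2-SVP in the gas phase that comes to 2.6 kcal/mol.

What remains when the dispersion term is left out? The closure then shows a 48.8 kcal/mol barrier in electronic energy above the minimum at the reactant end of the path at B3LYP/def2-SVP//B3LYP-D3(BJ)/def2-SVP in the gas phase. Put as a shift, at B3LYP-D3(BJ)/def2-SVP, in electronic energy, the D3(BJ) dispersion term moves the barrier, counted from the minimum at the reactant end of the path, by 0.0 kcal/mol, which counts as about the same. The two ends are then separated by a reaction energy in electronic energy between the minima at the two ends of the path at B3LYP/def2-SVP//B3LYP-D3(BJ)/def2-SVP in the gas phase that comes to 1.8 kcal/mol.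

What does the next level say of the same saddle point? Here the step carries a 52.6 kcal/mol barrier in electronic energy above the minimum at the reactant end of the path at M06-2X/def2-TZVP//B3LYP-D3(BJ)/def2-SVP in the gas phase. As a difference, set against B3LYP-D3(BJ)/def2-SVP, M06-2X/def2-TZVP//B3LYP-D3(BJ)/def2-SVP raises the barrier, counted from the minimum at the reactant end of the path, by 3.8 kcal/mol, both in electronic energy in the gas phase. The closed and open forms come with a reaction energy in electronic energy between the minima at the two ends of the path at M06-2X/def2-TZVP//B3LYP-D3(BJ)/def2-SVP in the gas phase that comes to 1.2 kcal/mol.

One level is left to ask. Its single points yield a 50.7 kcal/mol barrier in electronic energy above the minimum at the reactant end of the path at ωB97M-V/def2-TZVP//B3LYP-D3(BJ)/def2-SVP in the gas phase. For the two ends of the path they yield a reaction energy in electronic energy between the minima at the two ends of the path at ωB97M-V/def2-TZVP//B3LYP-D3(BJ)/def2-SVP in the gas phase that comes to -0.8 kcal/mol. As for the barrier's shift, set against B3LYP-D3(BJ)/def2-SVP, ωB97M-V/def2-TZVP//B3LYP-D3(BJ)/def2-SVP raises the barrier, counted from the minimum at the reactant end of the path, by 1.9 kcal/mol, both in electronic energy in the gas phase.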